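Let us begin with what the forecaster could see: the structures, the bonds that change, the level, the medium and the question asked. The numbers of the calculation stayed out of its sight. We put the same drawing on the board, so that all of us start from the same place: `CC(C)[Se:6]C.C[C:7](=[O:5])[O:2][OH:8]>>CC(C)[Se@:6](C)=[O:8].C[C:7]([OH:5])=[O:2]`.

The step drawn here, read from left to right, is an oxidation of a selenide to the selenoxide by a peracid.

Partner A is `C[Se:6]C(C)C`, which bears Se6, and partner B is `C[C:7](=[O:5])[O:2][OH:8]`, which bears O2, H8, O5, C7 and O8.

Let us read the drawing slowly. In partner A, Se6 carries a methyl group and an isopropyl group. In partner B, O8 stands between O2 and H8, and O2 is joined to C7, which also carries a methyl group and the double bond to O5. On the right, Se6-O8 is a new bond, and O8 has lost both H8 and O2. H8-O5 forms, C7-O5 drops to a single bond, and O2-C7 rises to a double bond. So two bonds form and two break.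

Now we retell the forecaster's reasoning, briefly. The forecaster reasoned that the lone pair on Se6 would attack O8 and push into the antibonding orbital of the weak O8-O2 bond. The forecaster judged that the two alkyl groups would leave selenium electron rich and soft. It concluded that the electronic part of the barrier would be low. It also argued that the meeting of two molecules would add an entropic penalty to the free energy barrier. The forecaster inferred a figure for the barrier from those two contributions. It reasoned that an exothermic step and a strong nucleophile should place the transition state early. The proton H8 should have moved very little at that point. The forecaster pictured O8-H8 as slightly stretched and close to a normal hydroxyl bond. The H8-O5 distance should still be that of a weak contact.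

Let us take the height of the climb next, and settle our terms for it. Energies are given in free energy (harmonic, 1 M) at ωB97M-V/def2-TZVP//B3LYP-D3(BJ)/def2-SVP in the gas phase, unless something else is named, and a barrier is counted from the separated molecules. The calculation gives a barrier of 21.4 kcal/mol in free energy (harmonic, 1 M) above the separated molecules at ωB97M-V/def2-TZVP//B3LYP-D3(BJ)/def2-SVP in the gas phase. The blind forecast of 14.0 kcal/mol for the barrier in free energy (harmonic, 1 M) above the separated molecules at ωB97M-V/def2-TZVP//B3LYP-D3(BJ)/def2-SVP in the gas phase lies 7.4 kcal/mol under the calculated value. For the step from one side of the drawing to the other, we write down a reaction energy in free energy (harmonic, 1 M) between the separate, relaxed molecules of the two sides at ωB97M-V/def2-TZVP//B3LYP-D3(BJ)/def2-SVP in the gas phase that comes to -31.0 kcal/mol.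

Now we go to the saddle point, beginning with the proton H8 and its contact with O5. The optimised structure has H8-O5 at 1.75 Å at the transition state. The forecast of 1.70 Å for H8-O5 is 0.05 Å shorter than the calculated value and counts as a hit.

On the peroxide side of that proton, the path opens with O8-H8 at 1.00 Å at the reactant end of the path and arrives at O8-H8 at 0.99 Å at the transition state. The forecast of 1.02 Å for O8-H8 is 0.03 Å longer than the calculated value and counts as a hit.

The heavy atoms come next on the board. The peroxide link opens with O8-O2 at 1.43 Å at the reactant end of the path and arrives at O8-O2 at 1.74 Å at the transition state. The new bond to selenium stands with Se6-O8 at 2.37 Å, and its final form has Se6-O8 at 1.68 Å at the product end of the path.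

Lengths alone leave us wanting a common scale for all four bonds, and charges to go with it. Bond orders are Wiberg bond orders in the IAO basis and charges are IAO charges, at B3LYP-D3(BJ)/def2-SVP. On selenium, the path opens with 0.15 e on Se6 at the reactant end of the path and arrives at 0.37 e on Se6 at the transition state. Between the two molecules, partner A has given up 0.35 e of charge at the transition state, and partner B has taken up 0.35 e of charge at the transition state.

We turn to the bonds around O8 on that scale. The bond order of O8-O2 at the transition state, 0.60, is smaller than that of O8-H8, 0.75. The bond order of H8-O5 at the transition state, 0.11, is smaller than that of Se6-O8, 0.36. The path has a single stage. Along the path O8-H8 lags behind Se6-O8, and along the path H8-O5 and O8-H8 change together.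

Now we write each bond's progress beside its label. Se6-O8 has covered 29% of the way to its product bond order at the transition state, and O8-O2 has covered 39% of the way to its product bond order. H8-O5 has covered 16% of the way to its product bond order, and O8-H8 has covered 0% of the way to its product bond order. On average the four forming and breaking bonds stand at 21% of their change in bond order. The blind forecast that the transition state would be early holds: the saddle point is early.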